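`C[C:2](=O)[NH2:8].C/[N:9]=[CH:7]\C`

A methyl group sits on each of C2, C7 and N9 in the drawn reaction `C[C:2](=O)[NH2:8].C/[N:9]=[CH:7]\C>>C[N:9]([CH:7](C)[C:2](C)=O)[NH2:8]`. A carbon-carbon bond forms, a nitrogen-nitrogen bond forms, a carbon-nitrogen bond breaks and a carbon-nitrogen double bond becomes a single bond: this step and the other members of its class, steps that start from two molecules, taken from a public data set and computed anew, share this pattern of bonds. The sorting looks at the changing bonds and at which of them share an atom, at nothing beyond in the molecules; the members hold up to 10 non-hydrogen atoms. One molecule is acetamide, a primary amide. Its carbonyl carbon C2 carries the oxygen and the methyl group, and its amino nitrogen N8 carries two hydrogens. The other molecule is an imine with a double bond between C7 and N9. C7 carries one hydrogen beside its methyl group, and N9 carries its methyl group and no hydrogen. Neither molecule has a ring or a formal charge. C2-N8 breaks, which parts the amino group from the carbonyl carbon. N9-N8 forms, which puts that amino group on the imine nitrogen. C7-C2 forms, which joins the carbonyl carbon to the imine carbon. C7-N9 drops to a single bond. At the saddle point the reacting atoms C2, N8, N9 and C7 form a ring of four atoms. The product is a hydrazine that also holds a ketone: C7 now bears the acetyl group, and N9 now bears the amino group. Both barriers are electronic energies in the gas phase, counted from the separated molecules, on geometries from B3LYP-D3(BJ)/def2-SVP. This step's barrier reads 80.4 kcal/mol at B3LYP/def2-SVP and 73.7 kcal/mol at B3LYP-D3(BJ)/def2-SVP, a move by -6.7 kcal/mol. Its class, 44 steps computed alike, has a median of -6.6 kcal/mol for that change, with eight of ten from -7.7 kcal/mol to -5.5 kcal/mol: this step lies inside that span. For a next step computed alike expect the barrier at B3LYP-D3(BJ)/def2-SVP within 1.1 kcal/mol of its barrier at B3LYP/def2-SVP plus the class's median: eight of ten or more of the counted steps lay inside. With nothing added this step's barriers at B3LYP/def2-SVP and at B3LYP-D3(BJ)/def2-SVP lie 6.7 kcal/mol apart; once the median is added the distance is 0.1 kcal/mol (the sum: 73.8 kcal/mol): within the allowance. The 44 steps counted include this step.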